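`CO[C:7]1=[CH:8][C@@H:2](C)[C:5](=O)[O:4][CH2:1]1`

C2-C5 and C1-O4 are the two bonds that have to break in `CO[C:7]1=[CH:8][C@@H:2](C)[C:5](=O)[O:4][CH2:1]1>>CO[C:7](/[CH:8]=[CH:2]/C)=[CH2:1].O=[C:5]=[O:4]`. No pair of atoms that stands apart in the reactant has to be joined. The reactant is a six-membered ring. Its methoxy group stands on C7 and its methyl group on C2. C2-C8 rises to a double bond, and C7-C1 rises to a double bond as well. C8-C7 drops to a single bond. O4-C5 rises to a double bond, and C5 departs with O4 and its carbonyl oxygen as carbon dioxide. The step drawn here, read from left to right, is a retro-hetero-Diels-Alder loss of carbon dioxide from a 3,6-dihydro-2-pyranone to a diene.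

How high does the saddle point of this step lie? From which minimum is that height taken, and how does the number respond to the choice of level? What does a surrounding continuum do to it?

A barrier is a difference between two energies, so both of its ends have to be named. In what follows, barriers are counted from the reactant at its lowest located minimum; unless something else is named they are given in electronic energy, in the gas phase, at ωB97M-V/def2-TZVP//B3LYP-D3(BJ)/def2-SVP. Electronic energy here means the energy of the molecule at its fixed geometry. For the step as drawn, the calculation finds a barrier of 49.5 kcal/mol in electronic energy above the reactant at its lowest located minimum at ωB97M-V/def2-TZVP//B3LYP-D3(BJ)/def2-SVP in the gas phase.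

The minimum at the reactant end of the path is a starting point of its own. The same saddle point also carries a barrier of 44.7 kcal/mol in electronic energy above the minimum at the reactant end of the path at ωB97M-V/def2-TZVP//B3LYP-D3(BJ)/def2-SVP in the gas phase.

What do other levels give for the same structures? In the calculation, with the saddle point and the minima on both sides kept as optimised at B3LYP-D3(BJ)/def2-SVP, the barrier in electronic energy above the reactant at its lowest located minimum in the gas phase comes to 43.2 kcal/mol at B3LYP-D3(BJ)/def2-SVP, 42.7 kcal/mol at B3LYP/6-31G(d), 50.0 kcal/mol at M06-2X/6-311+G(d,p), 48.5 kcal/mol at ωB97X-D/def2-TZVP and 49.5 kcal/mol at ωB97M-V/def2-TZVP. Each of these can also be set against the level of the geometry itself. In one comparison, going from B3LYP-D3(BJ)/def2-SVP to B3LYP/6-31G(d)//B3LYP-D3(BJ)/def2-SVP, in electronic energy in the gas phase, moves the barrier, counted from the reactant at its lowest located minimum, by 0.5 kcal/mol, which counts as about the same. In a second, going from B3LYP-D3(BJ)/def2-SVP to M06-2X/6-311+G(d,p)//B3LYP-D3(BJ)/def2-SVP, in electronic energy in the gas phase, raises the barrier, counted from the reactant at its lowest located minimum, by 6.8 kcal/mol. In a third, going from B3LYP-D3(BJ)/def2-SVP to ωB97X-D/def2-TZVP//B3LYP-D3(BJ)/def2-SVP, in electronic energy in the gas phase, raises the barrier, counted from the reactant at its lowest located minimum, by 5.3 kcal/mol.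

And what happens once a continuum surrounds the molecule? Two solvents and two models for each can be compared. For one solvent, going from the gas phase to a conductor-like polarizable continuum model of acetonitrile at B3LYP-D3(BJ)/def2-SVP, in electronic energy, lowers the barrier, counted from the reactant at its lowest located minimum, by 2.9 kcal/mol, and going from the gas phase to the SMD (solvation model based on density) continuum model of acetonitrile at B3LYP-D3(BJ)/def2-SVP, in electronic energy, lowers the barrier, counted from the reactant at its lowest located minimum, by 2.4 kcal/mol. For the other, going from the gas phase to a conductor-like polarizable continuum model of toluene at B3LYP-D3(BJ)/def2-SVP, in electronic energy, lowers the barrier, counted from the reactant at its lowest located minimum, by 1.5 kcal/mol, and going from the gas phase to the SMD (solvation model based on density) continuum model of toluene at B3LYP-D3(BJ)/def2-SVP, in electronic energy, moves the barrier, counted from the reactant at its lowest located minimum, by 0.8 kcal/mol, which counts as about the same.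

Beyond the saddle point the path leads to the diene `C=C(/C=C/C)OC` and to `O=C=O`. For the whole step the calculation arrives at a reaction energy in electronic energy between the minima at the two ends of the path at B3LYP-D3(BJ)/def2-SVP in the gas phase that comes to -8.4 kcal/mol and at a reaction energy in electronic energy between the minima at the two ends of the path at ωB97M-V/def2-TZVP//B3LYP-D3(BJ)/def2-SVP in the gas phase that comes to -7.7 kcal/mol.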